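On the board we have `CO[C:5]1=[CH:3][CH:9]=[CH:7]CC1.O=C[C:1]#[C:6]c1ccccc1>>CO[C@:5]12CC[C@H:7]([CH:9]=[CH:3]1)[C:1](C=O)=[C:6]2c1ccccc1`, and the bonds to make are C5-C6 and C7-C1. The rest we read off the drawing. C5 carries the methoxy group, C6 the phenyl ring and C1 the formyl group. No bond breaks outright: C5-C3 and C9-C7 drop to single bonds, C3-C9 rises to a double bond, and C6-C1, a triple bond on the left, stands as a double bond on the right. C5 and C7 end up as the two bridgeheads of a bridged bicycle. As drawn, from left to right, this step is a Diels-Alder reaction with an alkyne as the dienophile. Turning an acyl group about its bond to the alkyne carbon can give more than one saddle point, and only one of them is given here, so its barrier is not shown to be the lowest; a check of eight reactions of amide, aldehyde, trifluoromethyl ketone and diester alkynes (b3lyp-d3bj with def2-svp, up to five starts each) found two to four, the two lowest about the same in height on six, close on two.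

At the saddle point the reacting atoms form a ring of six atoms: C5, C6, C1, C7, C9 and C3. We hold that saddle point and the minima on both sides as optimised at B3LYP-D3(BJ)/def2-SVP in the gas phase, and every other level on our board is a single point on those geometries. Two questions stand open. How high is the barrier at each level, and how far does it lie from the barrier at the level of the optimisation? What does the reaction energy come to at each?

Unless something else is named, an energy here is an electronic energy at B3LYP-D3(BJ)/def2-SVP in the gas phase and a barrier is counted from the separated molecules. The saddle point comes out with an 8.3 kcal/mol barrier above the separated molecules, in electronic energy at B3LYP-D3(BJ)/def2-SVP in the gas phase. Across the whole step we get a -48.4 kcal/mol reaction energy between the separate, relaxed molecules of the two sides, in electronic energy at B3LYP-D3(BJ)/def2-SVP in the gas phase.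

Now we change the functional and the basis set at once. On the same geometries we get a 13.4 kcal/mol barrier above the separated molecules, in electronic energy at M06-2X/6-31G(d)//B3LYP-D3(BJ)/def2-SVP in the gas phase. The reaction as a whole comes to a -51.9 kcal/mol reaction energy between the separate, relaxed molecules of the two sides, in electronic energy at M06-2X/6-31G(d)//B3LYP-D3(BJ)/def2-SVP in the gas phase. Set against B3LYP-D3(BJ)/def2-SVP, M06-2X/6-31G(d)//B3LYP-D3(BJ)/def2-SVP raises the barrier, counted from the separated molecules, by 5.1 kcal/mol; both barriers are in electronic energy in the gas phase.

That leaves three levels that share one functional and differ in basis set. We take them one basis set after another, beginning with the basis set of the optimisation. Here the saddle point shows a 13.5 kcal/mol barrier above the separated molecules, in electronic energy at ωB97X-D/def2-SVP//B3LYP-D3(BJ)/def2-SVP in the gas phase. For the whole step we write down a -54.3 kcal/mol reaction energy between the separate, relaxed molecules of the two sides, in electronic energy at ωB97X-D/def2-SVP//B3LYP-D3(BJ)/def2-SVP in the gas phase. Set against B3LYP-D3(BJ)/def2-SVP, ωB97X-D/def2-SVP//B3LYP-D3(BJ)/def2-SVP raises the barrier, counted from the separated molecules, by 5.2 kcal/mol; both barriers are in electronic energy in the gas phase.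

Next in line is ωB97X-D/6-311+G(d,p). What is the barrier there? We read off a 16.3 kcal/mol barrier above the separated molecules, in electronic energy at ωB97X-D/6-311+G(d,p)//B3LYP-D3(BJ)/def2-SVP in the gas phase. And the whole step? It shows a -49.4 kcal/mol reaction energy between the separate, relaxed molecules of the two sides, in electronic energy at ωB97X-D/6-311+G(d,p)//B3LYP-D3(BJ)/def2-SVP in the gas phase. Set against B3LYP-D3(BJ)/def2-SVP, ωB97X-D/6-311+G(d,p)//B3LYP-D3(BJ)/def2-SVP raises the barrier, counted from the separated molecules, by 8.0 kcal/mol; both barriers are in electronic energy in the gas phase.

The remaining level on our board is ωB97X-D/def2-TZVP. On those same geometries we find an 18.2 kcal/mol barrier above the separated molecules, in electronic energy at ωB97X-D/def2-TZVP//B3LYP-D3(BJ)/def2-SVP in the gas phase. The two sides of the reaction stand apart by a -46.7 kcal/mol reaction energy between the separate, relaxed molecules of the two sides, in electronic energy at ωB97X-D/def2-TZVP//B3LYP-D3(BJ)/def2-SVP in the gas phase. Set against B3LYP-D3(BJ)/def2-SVP, ωB97X-D/def2-TZVP//B3LYP-D3(BJ)/def2-SVP raises the barrier, counted from the separated molecules, by 9.9 kcal/mol; both barriers are in electronic energy in the gas phase.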